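For the step `C[S:2](C)=O.Fc1c(F)c(F)c([C:4](=[O:8])[O:3][OH:1])c(F)c1F>>C[S:2](C)(=O)=[O:1].Fc1c(F)c(F)c([C:4]([OH:8])=[O:3])c(F)c1F`, which bonds have to be made and broken, what sits at the reacting atoms, and what margin belongs on the barrier of a further step of the same class?

As drawn, from left to right, this step is an oxidation of a sulfoxide to a sulfone by a peracid. The barrier is computed for the neutral sulfoxide and the neutral peracid in the gas phase, so it gives no rate, and this step alone does not show how a sulfoxide compares with its sulfide.

Two bonds have to be made, S2-O1 and H1-O8, and two have to be broken, O1-H1 and O1-O3. The sulfoxide is dimethyl sulfoxide: S2 carries two methyl groups and one oxygen atom, drawn with a double bond. The peracid is built on a six-membered benzene ring with fluorine on five of its carbons. The sixth ring carbon bears C4, the carbon of the peracid group, and C4 has O8 doubly bonded and O3 singly bonded. O3 is joined to O1 by the peroxide link, and O1 stands at the end of that chain, bearing H1. The oxygen atom that S2 receives is O1, the terminal atom of the chain. H1 finds its new partner in O8, the carbonyl oxygen of the same peracid. Within the peracid group, O3-C4 rises to a double bond and C4-O8 drops to a single bond. The products are dimethyl sulfone, whose S2 now bears O1 as a further doubly bonded oxygen, and pentafluorobenzoic acid, whose C4 now bears O3 by a double bond and the hydroxyl group of O8 and the former H1 by a single bond.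

One level throughout, B3LYP-D3(BJ)/def2-SVP, geometries and harmonic frequencies included; 298.15 K, ideal gases at 1 atm each; in this class two molecules meet at the saddle point; each barrier is taken from the separated molecules. To the electronic barrier are added the changes in zero-point energy and thermal enthalpy and the entropy term, which is minus the temperature times the change in entropy. For this step the calculation gives 3.0 kcal/mol in electronic energy and 13.3 kcal/mol in free energy: its correction is +10.3 kcal/mol. At the saddle point the two partners travel and tumble as one body; the free motion that is lost shows in the entropy term, +10.2 kcal/mol by itself. Four in five of 53 counted steps of the class show a correction from +10.4 kcal/mol to +11.7 kcal/mol, median +11.0 kcal/mol; this step's correction lies under that range. An estimate for a further step of the class: its electronic barrier and 11.0 kcal/mol on top, give or take 0.7 kcal/mol; at least four counted steps in five bear that out. Tried on this step: 3.0 kcal/mol and 11.0 kcal/mol add up to 14.0 kcal/mol; the calculation gives 13.3 kcal/mol: 0.7 kcal/mol off, inside the margin; the margin is the greater distance from the median to an end of the range, so a step past the end nearer the median may still fall inside it.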